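`Cc1c([C:6](C)=[O:5])nnc2ccnn12.[MnH:1]<-1<-2(<-[C-]#[O+])(<-[NH:8](CC[P:2]1(c1ccccc1)c1ccccc1)CC[P:4]2(c1ccccc1)c1ccccc1)<-[C-]#[O+]`

I start with the organic partner, a methyl ketone carried on a fused ring system rich in nitrogen. It has no bond to Mn1 in the drawing, and it sits beside a manganese hydride pincer complex. I write the step out first.

`Cc1c([C:6](C)=[O:5])nnc2ccnn12.[MnH:1]<-1<-2(<-[C-]#[O+])(<-[NH:8](CC[P:2]1(c1ccccc1)c1ccccc1)CC[P:4]2(c1ccccc1)c1ccccc1)<-[C-]#[O+]>>Cc1c([C@@H:6](C)[O-:5])nnc2ccnn12.[Mn+:1]<-1<-2(<-[C-]#[O+])(<-[C-]#[O+])<-[P:2](c3ccccc3)(CC[NH:8]1CC[P:4]2(c1ccccc1)c1ccccc1)c1ccccc1`

The two molecules form a single complex at the start. Coordinates and energies were computed with a neural network potential named OrbMol v2. Arrows in the drawing mark ligands that give both electrons of the bond. At the start Mn1 carries two carbon monoxide ligands and an amine pincer with two diphenylphosphino arms. I also see H1 on Mn1, and H8 on N8. Those are my two hydrogens to watch. In the drawing C6-H1 forms while Mn1-H1 breaks. The drawing shows a hydride transfer from manganese to a carbonyl carbon, which gives an ion pair. The step ends at an ion pair, in which O5 is held by H8 on N8. The drawing omits it, but at the end H1 is still held by Mn1 as well. All three points were calculated as singlets.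

The forecaster saw the drawing, the kind of step, the method and a note on the starting form, but no number. The forecaster judged H1 still reasonably hydridic, with the amine and phosphine arms donating well against the accepting carbon monoxide ligands. It reasoned that the electron-poor ring on C6 made the ketone an unusually good acceptor and eased the charge building on O5. It took H8 on N8 as the decisive group, holding the ketone in an outer-sphere arrangement through a hydrogen bond that strengthened as the alkoxide formed. It judged that bond the thing that made charge separation affordable in the gas phase. It still expected a moderately uphill step, with the attraction in the pair recovering much, but not all, of the cost of trading a strong metal-hydride bond for a carbon-hydrogen bond. It placed the saddle point somewhat late and above the end, with the metal-hydride bond stretched before the ion pair gained its full attraction.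

Now I turn to the calculation. OrbMol v2 aims to copy ωB97M-V/def2-TZVPD, and a small network trained at this level on similar steps corrected the electronic energies. The electronic energies include no zero-point energy, while a hydrogen moves in this step. Gas-phase electronic energy is meant, measured from the first minimum. I find the step passing through a saddle point 10.3 kcal/mol above the start. The barrier is counted from a single conformer and arrangement of the partners, and a lower one may exist. The guess for the barrier, 13.0 kcal/mol, proved 2.7 kcal/mol too high. The step ends 3.5 kcal/mol above its start. That leaves a return barrier of 6.8 kcal/mol. For end minus start the forecast stood at 8.0 kcal/mol, 4.5 kcal/mol too high.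

Next I look at H1 in flight. C6-H1 is 1.66 Å in the transition state. On C6-H1 at the transition state the forecaster offered 1.52 Å, which is 0.14 Å too short. Mn1-H1 is 1.72 Å at the saddle point. For Mn1-H1 at the transition state the guess stood at 1.80 Å, 0.08 Å too long. Then I check the amine and the carbonyl. O5···H8 measures 1.83 Å in the transition state, and N8-H8 is 1.03 Å at the transition state. At the transition state O5-C6 reads 1.25 Å. Last, I read the pincer on the metal. Mn1-N8 comes to 2.14 Å at the saddle point. Mn1-P2 is 2.25 Å in the transition structure, and Mn1-P4 is 2.23 Å at the saddle. No bond lengths are given for the start and the end, as too few were checked.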